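`C[C:4]([C:1](O)=[CH2:8])=[C:7](N)N`

The ring in which the bonds change holds four atoms at the saddle point, C1, C7, C4 and C8, in the step `C[C:4]([C:1](O)=[CH2:8])=[C:7](N)N>>C[C@:4]12[CH2:8][C:1]1(O)[C:7]2(N)N`. What changes in this step is this: two carbon-carbon bonds form and two carbon-carbon double bonds become single bonds; the class of this step holds steps that start from one molecule, taken from a public data set and computed anew, that share one pattern of such changes with it. In the steps of one class the same bonds change and the same ones share an atom; the members have at most 9 non-hydrogen atoms. The reactant is an open-chain diene, a row of four carbons running C8, C1, C4, C7 with a double bond at each end of the row. C8 is a terminal methylene carbon, C1 bears a hydroxyl group, C4 bears a methyl group, and C7 bears two amino groups. The new bond C7-C1 forms between the carbon with the two amino groups and the carbon with the hydroxyl group. The new bond C4-C8 forms between the carbon with the methyl group and the methylene carbon. C7-C4 drops to a single bond, and C1-C8 drops to a single bond. The product is a bicyclobutane: two three-membered carbon rings sharing one edge, the bond that was the single bond in the middle of the diene. Of the four former diene carbons, C1 now bears the hydroxyl group and three ring bonds, C4 the methyl group and three ring bonds, C7 the two amino groups and two ring bonds, and C8 two hydrogens and two ring bonds. One level throughout, B3LYP-D3(BJ)/def2-SVP, gas phase, geometries and harmonic frequencies included; in this class one molecule passes through the saddle point; each barrier is taken from the minimum at the reactant end of the path. The energy that vibrations keep at absolute zero, the zero-point energy, differs between starting point and saddle point: that difference is added to the electronic barrier. -2.7 kcal/mol: that is the correction of this step, whose barrier is 83.2 kcal/mol in electronic energy and 80.5 kcal/mol with zero-point energy. Over 45 counted steps of the class: a median correction of -1.7 kcal/mol, -2.5 kcal/mol to -0.2 kcal/mol for four in five; this step's correction lies under that range. The rule to carry over: electronic barrier less 1.7 kcal/mol gives the barrier with zero-point energy, within 1.5 kcal/mol for at least four in five counted steps. What the median correction gives here, 81.5 kcal/mol, misses the computed 80.5 kcal/mol by 1.0 kcal/mol: inside the margin; the margin is the longer of that range's two sides from the median, so a step beyond the end nearer the median can still lie inside it.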